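`[CH3:2][OH:5].COC[C:9](c1ccc(C(F)(F)F)cc1)=[O:7]`

Notes to self: methanol handing two hydrogens to an aryl ketone, five members.

Start with what sits at the reacting atoms. C9 is the carbonyl carbon, O7 its oxygen, and C9 carries a methoxymethyl chain on one side and a substituted phenyl ring on the other. In methanol, `[CH3:2][OH:5]`, C2 is the carbon and O5 the oxygen, with H2 on C2 and H5 on O5. All five members share one step, drawn here for the 4-(trifluoromethyl)phenyl member: `[CH3:2][OH:5].COC[C:9](c1ccc(C(F)(F)F)cc1)=[O:7]>>[CH2:2]=[O:5].COC[C@@H:9](c1ccc(C(F)(F)F)cc1)[OH:7]`.

Two bonds form, H2-C9 and H5-O7, and two break, H2-C2 and O5-H5. C2-O5 rises to a double bond and C9-O7 drops to a single bond. Methanol ends as formaldehyde, `C=O`, and the ketone ends as an alcohol, here `COC[C@H](O)c1ccc(C(F)(F)F)cc1`.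

What differs is only the ring on C9, and the reacting atoms themselves stay the same throughout. Sorting by place on the ring gives three groups. Across the ring from the carbon bonded to C9 stand trifluoromethyl in `COCC(=O)c1ccc(C(F)(F)F)cc1` and fluorine in `COCC(=O)c1ccc(F)cc1`. Two ring bonds from that carbon stand chlorine in `COCC(=O)c1cccc(Cl)c1` and trifluoromethyl in `COCC(=O)c1cccc(C(F)(F)F)c1`. Right beside it stands chlorine in `COCC(=O)c1ccccc1Cl`, the one member of its kind. Sorting by the group instead pairs the two chlorine members and the two trifluoromethyl members, with fluorine alone.

How high is the climb, and does the place on the ring show in it? What follows is electronic energy at ωB97M-V/def2-TZVP on geometries from B3LYP-D3(BJ)/def2-SVP in the gas phase wherever nothing else is named, with each barrier counted from the separated molecules. Taking the pair with the group across the ring, the calculation has it that the barrier in electronic energy above the separated molecules at ωB97M-V/def2-TZVP//B3LYP-D3(BJ)/def2-SVP in the gas phase for the 4-(trifluoromethyl)phenyl member, 32.2 kcal/mol, and that for the 4-fluorophenyl member, 31.7 kcal/mol, are about the same. With the group beside the ring carbon bonded to C9 there is a barrier of 31.4 kcal/mol in electronic energy above the separated molecules at ωB97M-V/def2-TZVP//B3LYP-D3(BJ)/def2-SVP in the gas phase for the 2-chlorophenyl member. For the remaining pair, the barrier in electronic energy above the separated molecules at ωB97M-V/def2-TZVP//B3LYP-D3(BJ)/def2-SVP in the gas phase for the 3-chlorophenyl member, 30.8 kcal/mol, and that for the 3-(trifluoromethyl)phenyl member, 30.7 kcal/mol, are about the same. Over all five the spread comes to a range of 1.5 kcal/mol between the lowest and the highest value of the barrier in electronic energy above the separated molecules at ωB97M-V/def2-TZVP//B3LYP-D3(BJ)/def2-SVP in the gas phase in the series.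

Which other quantity changes from member to member? Take one at a time, and begin with the energy of the whole step, methanol and ketone on one side, formaldehyde and alcohol on the other. In rising order of the reaction energy in electronic energy between the separate, relaxed molecules of the two sides at ωB97M-V/def2-TZVP//B3LYP-D3(BJ)/def2-SVP in the gas phase: the 2-chlorophenyl member, 1.8 kcal/mol; the 3-chlorophenyl member, 5.0 kcal/mol, and the 3-(trifluoromethyl)phenyl member, 5.9 kcal/mol, and the 4-(trifluoromethyl)phenyl member, 5.9 kcal/mol, about the same; the 4-fluorophenyl member, 7.8 kcal/mol.

Now the transition state itself. By bond order is meant the Wiberg bond order in the IAO basis, by charge the IAO charge, at B3LYP-D3(BJ)/def2-SVP. Where does it stand between the two sides? The transition state is central in all five members.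

H5 moves from O5 to O7, and H2 moves from C2 to C9. How long is the new bond to H5 in each member? In rising order of the length of H5-O7 at the transition state: the 4-(trifluoromethyl)phenyl member, 1.14 Å, and the 4-fluorophenyl member, 1.14 Å, and the 3-(trifluoromethyl)phenyl member, 1.15 Å, and the 3-chlorophenyl member, 1.15 Å, about the same; the 2-chlorophenyl member, 1.20 Å. And around H2? The optimised structure has H2-C9 at 1.36 Å at the transition state of the 4-(trifluoromethyl)phenyl member and H2-C2 at 1.34 Å. Beside the chlorine next to the ring junction the same pair reads H2-C9 at 1.35 Å at the transition state of the 2-chlorophenyl member and H2-C2 at 1.33 Å.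

How evenly do the bonds change? For the group across the ring, the four forming and breaking bonds have made 53% of their change in bond order on average at the transition state of the 4-(trifluoromethyl)phenyl member, and at the transition state of the 4-(trifluoromethyl)phenyl member, H2-C2 and H2-C9 are about equally far along. Next, H5-O7 and O5-H5 are about equally far along at the transition state of the 4-(trifluoromethyl)phenyl member, with a synchronicity of 0.95 at the transition state of the 4-(trifluoromethyl)phenyl member. Turning to the chlorine beside the ring junction, the four forming and breaking bonds have made 50% of their change in bond order on average at the transition state of the 2-chlorophenyl member, and at the transition state of the 2-chlorophenyl member, H2-C9, H5-O7, H2-C2 and O5-H5 are about equally far along. The calculation assigns this one a synchronicity of 0.99 at the transition state of the 2-chlorophenyl member.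

One quantity remains, the charge on C9, the atom that receives H2. The calculation places C9 with a charge of 0.23 e at the transition state of the 4-(trifluoromethyl)phenyl member, C9 with a charge of 0.25 e at the transition state of the 4-fluorophenyl member and C9 with a charge of 0.26 e at the transition state of the 2-chlorophenyl member. The pair with the group two ring bonds away has C9 with a charge of 0.25 e at the transition state of the 3-chlorophenyl member and C9 with a charge of 0.25 e at the transition state of the 3-(trifluoromethyl)phenyl member.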